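`N[NH:11][CH2:9][CH2:7][CH:3]=O>>[CH2:7]=[CH2:9].N[NH:11][CH:3]=O` is the first reaction and `C#[C:6][CH:14](N)/[CH:4]=[CH:5]\[CH3:8]>>N/[CH:14]=[CH:4]/[CH:5]=[CH2:8].C#[CH:6]` the second. Of the hydrazinyl aldehyde that gives up ethene and the amino alkyne that gives up ethyne, which has the higher barrier in electronic energy, and how close do the two stand in free energy?

The first reaction starts from `N[NH:11][CH2:9][CH2:7][CH:3]=O`, an open chain of six heavy atoms with a hydrazine unit at one end and an aldehyde at the other. The terminal amino nitrogen is bonded to N11, which carries one hydrogen and is joined to the methylene carbon C9. C9 is joined to the methylene carbon C7, and C7 is joined to the aldehyde carbon C3, which bears the carbon-oxygen double bond and one hydrogen. The reacting atoms are N11, C9, C7 and C3, and at the transition state they form a ring of four atoms. N11-C3 forms, which places the aldehyde carbon on the inner nitrogen of the hydrazine unit. C7-C3 breaks, and C9-N11 breaks in the same step. C9-C7 rises to a double bond. At the end stand `[CH2:7]=[CH2:9]`, which is ethene built from C7 and C9, and `N[NH:11][CH:3]=O`, in which C3 sits on N11 as a formyl group. The bond between the two nitrogens is untouched, the carbon-oxygen double bond is there at both ends of the reaction, and every hydrogen stays on the atom that carried it at the start. What is new at the end is a hydrazide, with its carbon-nitrogen bond at the carbonyl carbon, and a carbon-carbon double bond.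

The second reaction starts from `C#[C:6][CH:14](N)/[CH:4]=[CH:5]\[CH3:8]`, an open chain with a branch. Its carbon C14 bears one hydrogen and three groups: an amino group, an ethynyl group attached through C6, and an alkenyl group attached through C4. C4 is doubly bonded to C5, C5 carries the methyl carbon C8, and one hydrogen of that methyl group is named H8. The reacting atoms are H8, C8, C5, C4, C14 and C6, and at the transition state they form a ring of six atoms. C6-H8 forms, which places H8 on the alkyne carbon. C8-H8 breaks, and C14-C6 breaks in the same step. C8-C5 rises to a double bond, C14-C4 rises to a double bond, and C4-C5 drops to a single bond. At the end stand `N/[CH:14]=[CH:4]/[CH:5]=[CH2:8]`, a diene that keeps the amino group on C14, and `C#[CH:6]`, which is ethyne with the former H8 on C6. The carbon-carbon triple bond is there at both ends of the reaction, and the amino group takes no part in the bonds that change. What is new at the end is a conjugated pair of double bonds with the amino group at one terminus, and an alkyne that bears hydrogen in place of carbon.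

Side by side, the drawings show common ground. In each reaction one bond forms and two bonds break, a small hydrocarbon with a multiple bond leaves the chain, and every species is neutral as drawn. Neither reactant contains a ring. The differences lie in the atoms. The first reactant has two nitrogens and an oxygen, the second one nitrogen and no oxygen. The bond that forms in the first reaction joins carbon to nitrogen, and the bond that forms in the second joins carbon to hydrogen. The first reaction moves a formyl group from carbon to nitrogen; the second moves a hydrogen from carbon to carbon. Across the two drawings, one or more of the bonds that form or break in the second reaction end at a hydrogen atom, in the first reaction none does; both start from one molecule and end as more than one; the two are paired because their electronic barriers lie within 5.0 kcal/mol, their heavy atoms within three, they share no molecule and are not of one class.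

Each barrier is counted from the minimum at the reactant end of the path; all stand at ωB97M-V/def2-TZVP on geometries from B3LYP-D3(BJ)/def2-SVP in the gas phase. A frequency calculation at B3LYP-D3(BJ)/def2-SVP gives the zero-point and thermal terms; the temperature is 298.15 K. The first reaction's barrier in kcal/mol: electronic energy 57.6; with zero-point energy 55.8; enthalpy 55.4; free energy (harmonic, 1 atm) 56.8; free energy (low modes after Grimme, 1 M) 56.5. The barrier of the second reaction, kind by kind, in kcal/mol: 58.7 (electronic energy), 54.9 (with zero-point energy), 54.4 (enthalpy), 56.9 (free energy, harmonic, 1 atm), 56.0 (free energy, low modes after Grimme, 1 M). From 1 atm to 1 M neither free-energy barrier moves: in each reaction one species becomes one saddle point. The low modes' treatment after Grimme moves the first reaction's barrier by -0.3 and the second's by -0.9 kcal/mol in the last step, apart from the standard state.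

The second reaction's barrier is the higher by 1.1 kcal/mol in electronic energy; in free energy (low modes after Grimme, 1 M) no more than 1.0 kcal/mol lies between the two. Step by step, the first reaction's barrier less the second's changes by +2.0 with zero-point energy, by +0.1 on the way to enthalpy, by -1.1 on the way to free energy and by +0.6 kcal/mol in the last step: together +1.6 kcal/mol, from -1.1 kcal/mol in electronic energy to +0.5 kcal/mol in free energy (low modes after Grimme, 1 M); a plus raises the first reaction's barrier against the second's. No other step moves the gap as far as zero-point energy does; that step leads in 81 of every 100 pairs of this kind (a hydrogen at the changing bonds in one reaction alone; both from one molecule to more than one) chosen as this one is, computed alike, in which one step leads at all; what zero-point energy gives, the step to free energy takes back in part. With zero-point energy the second reaction's barrier changes by -3.8 and the first reaction's by -1.8 kcal/mol: the lower step is the second reaction's.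

The bond C8-H8 sits on the methyl group that C5 carries, at the alkene end of the amino alkyne reactant. As drawn, the first reaction starts with eight bonds to hydrogen, the second with nine. The first reaction has eight modes above 2,500 cm-1 in the reactant and eight at the saddle point; the second has nine and eight; in both the first count equals the number of bonds to hydrogen atoms; C8-H8, the one bond to hydrogen that breaks in the second reaction, stands beside one such mode that is missing at its saddle point; the first reaction has no bond to hydrogen that breaks and keeps every such mode. The first reaction's zero-point step has +0.8 from the modes above 2,500 cm-1 and -2.6 kcal/mol from all other modes together, the second's -3.9 and +0.1 kcal/mol: the part of the modes above 2,500 cm-1 is the lower in the second reaction. As in 82 of 100 pairs of this kind, the reaction with a hydrogen among the atoms whose bonds form or break has the lower zero-point step; this share is counted over all pairs of the kind, and asks only which zero-point step is the lower. In the second reaction one stretch of a bond to hydrogen, a mode above 2,500 cm-1, is there in the reactant and not at the saddle point: that of the bond that breaks; its zero-point energy comes off the barrier; of the gap of 4.7 kcal/mol that the modes above 2,500 cm-1 put between the two zero-point steps, all other modes together close 2.7 kcal/mol again.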